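Start with what sits on and next to the reacting atoms in this reaction: `[CH:7]#[N+:6][CH2-:3].CN(C)C(=O)[C:4](C)=[CH2:5]>>CN(C)C(=O)[C@@:4]1(C)[CH2:3][N:6]=[CH:7][CH2:5]1`. The step drawn here, read from left to right, is a 1,3-dipolar cycloaddition of a nitrile ylide to an alkene. What do you see in the nitrile ylide, `[CH:7]#[N+:6][CH2-:3]`? It is a chain of three heavy atoms. C7 carries one hydrogen and a triple bond to N6. N6 bears the formal positive charge and links on to C3. C3 is a methylene end with the formal negative charge, and the ylide carries no substituent beyond its three hydrogens.

And the alkene, `[CH2:5]=[C:4](C)C(=O)N(C)C`? Its double bond joins C5 and C4. C5 is a methylene end with two hydrogens. C4 holds no hydrogen: it bears a methyl group and the carbonyl carbon of a dimethylamide group. Every substituent of this alkene stands on C4.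

Which atoms meet? The labels tell you. C7 of the ylide meets C5 of the alkene, and C7-C5 forms. C3 meets C4, and C3-C4 forms. Two bonds form, then, both between carbons, and each joins an end of the ylide to an end of the alkene. The methylene end of the ylide pairs with the carbon that holds the methyl and dimethylamide groups, and the end with one hydrogen pairs with the methylene end of the alkene. C5-C4 drops to a single bond. N6-C3 is drawn as a single bond on both sides of the arrow. No atom is lost.

What stands on the right? The product, `CN(C)C(=O)[C@:4]1(C)[CH2:5][CH:7]=[N:6][CH2:3]1`, holds a new five-membered ring through C3, C4, C5, C7 and N6, and its one ring double bond joins N6 to C7. C4 now bears the methyl group, the dimethylamide group and two ring methylene groups, while C7 still carries its one hydrogen.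

B3LYP-D3(BJ)/def2-SVP, gas phase, for energies, geometries and harmonic frequencies alike; in this class two molecules meet at the saddle point, and both barriers count from the separated molecules. Vibrations keep half a quantum each even at absolute zero: the zero-point energy; its change on the way to the saddle point goes into the barrier. The barrier goes from 3.6 kcal/mol in electronic energy to 5.2 kcal/mol with zero-point energy: by +1.6 kcal/mol. 104 reactions counted for the class: a median correction of +1.4 kcal/mol, four in five between +1.0 kcal/mol and +1.6 kcal/mol. Among these reactions a correction of +1.4 kcal/mol brought the electronic barrier to the one with zero-point energy, within a margin of 0.4 kcal/mol, in at least four cases in five. For this reaction the sum is 5.0 kcal/mol, the computed barrier 5.2 kcal/mol: a gap of 0.2 kcal/mol, inside the margin.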